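How high is the barrier when this aryl iodide meets the copper complex? Here is the step on the board: `COc1ccc(-c2sncc2-c2cc[c:1]([I:4])cc2)cc1.[Cu:3]<-1([N:2]2C(CCC2)=O)<-[n]2ccccc2-c2cccc[n]21>>[Cu:3]<-1([I:4])([N:2]2CCCC2=O)([c:1]2ccc(-c3cnsc3-c3ccc(OC)cc3)cc2)<-[n]2c(-c3cccc[n]31)cccc2`

We begin by naming what we are looking at. The change drawn is an oxidative addition of an aryl halide to a neutral copper complex. We want the shape and the energy at the start, at the top of the barrier and in the final form. Behind coordinates and energies stands a neural network potential, OrbMol v2.

We read the metal first. The ligands on Cu3 at the start include bipyridine and a deprotonated pyrrolidinone. Both bipyridine nitrogens lend electrons to Cu3, and N2 sits in a five-membered ring, bonded to the carbonyl carbon. On the partner, I4 sits on C1 of a benzene ring; that ring carries a five-membered ring of sulfur, nitrogen and carbon, and this in turn carries a methoxyphenyl group.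

Which atoms move? As the drawing has it, Cu3-C1 and Cu3-I4 form, and C1-I4 breaks. N2 and both bipyridine nitrogens stay on Cu3 throughout the drawing.

The drawing leaves other things open. Do the two partners begin as separate species? At the start the two molecules make up a single complex, and at the start the aryl halide lies beside the complex and is not bound to Cu3, so the barrier holds its whole approach. Which spin state do we take? All three points were computed with paired spins, as a singlet.

We take the breaking bond first. C1-I4 runs from 2.09 Å through 2.45 Å at the top of the barrier to 3.09 Å. Then we turn to the new bonds on copper. At the top of the barrier Cu3-C1 is 2.05 Å, in the final form 1.90 Å, and Cu3-I4 passes from 2.53 Å at the top of the barrier to 2.51 Å in the final form. The bond we keep also deserves a look. At the top of the barrier Cu3-N2 is 1.97 Å, in the final form 1.88 Å. We finish the geometry around the metal. The angle C1-Cu3-I4 moves from 64° at the top of the barrier to 88° in the final form, and the angle N2-Cu3-C1 passes from 91° at the top of the barrier to 82° in the final form.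

OrbMol v2 approximates ωB97M-V/def2-TZVPD; a small network trained at that level on like steps corrected its electronic energies. Now we come back to our opening question. Barriers count from the starting minimum, in gas-phase electronic energy. The path climbs to a saddle point 25.1 kcal/mol above the start. The barrier is counted from a single conformer and arrangement of the partners, and a lower one is not ruled out. The second minimum sits 19.1 kcal/mol above the first, which leaves 6.0 kcal/mol for the reverse step. The earlier and later steps of the cycle were not computed. One nitrogen of the chelating ligand is held only loosely by copper once this step has ended.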